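`Cl[C:9]([CH:7]=[CH2:2])=[CH2:8].N#C[C:4](C#N)=[CH2:5]`

A chlorine atom sits on C9 of `Cl[C:9]([CH:7]=[CH2:2])=[CH2:8]`, and C9 stands next to both C7 and the methylene end C8. The other methylene end, C2, hangs on C7. Two cyano groups sit on C4 of `N#C[C:4](C#N)=[CH2:5]`, and C5 beside it is a methylene end. The step as drawn is `Cl[C:9]([CH:7]=[CH2:2])=[CH2:8].N#C[C:4](C#N)=[CH2:5]>>N#C[C:4]1(C#N)[CH2:2][CH:7]=[C:9](Cl)[CH2:8][CH2:5]1`.

As drawn, from left to right, this step is a Diels-Alder reaction.

Which bonds must change? C2 has to meet C4 and C8 has to meet C5, so two bonds form, C2-C4 and C8-C5. Across the arrow, C7-C9 rises to a double bond, while C2-C7, C9-C8 and C4-C5 each drop to a single bond. At the saddle point the reacting atoms form a ring of six atoms.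

Where was that saddle point found? It and the minima on both sides were optimised at B3LYP-D3(BJ)/def2-SVP in the gas phase. Every other level named here is a single point on those geometries.

How high is the barrier at the geometry's own level? Unless something else is named, an energy here is an electronic energy at B3LYP-D3(BJ)/def2-SVP in the gas phase and a barrier is counted from the separated molecules. The step faces a barrier of 6.5 kcal/mol above the separated molecules, in electronic energy at B3LYP-D3(BJ)/def2-SVP in the gas phase.

What does B3LYP/6-31G(d) give? On those geometries it yields a barrier of 14.2 kcal/mol above the separated molecules, in electronic energy at B3LYP/6-31G(d)//B3LYP-D3(BJ)/def2-SVP in the gas phase.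

And B3LYP-D3(BJ)/def2-TZVP? On the same geometries it comes out with a barrier of 9.2 kcal/mol above the separated molecules, in electronic energy at B3LYP-D3(BJ)/def2-TZVP//B3LYP-D3(BJ)/def2-SVP in the gas phase.

What lies between the two sides of the step? The calculation finds a reaction energy of -45.1 kcal/mol between the separate, relaxed molecules of the two sides, in electronic energy at B3LYP-D3(BJ)/def2-SVP in the gas phase. On those geometries, the first of the other levels yields a reaction energy of -37.4 kcal/mol between the separate, relaxed molecules of the two sides, in electronic energy at B3LYP/6-31G(d)//B3LYP-D3(BJ)/def2-SVP in the gas phase. On the same geometries, the second yields a reaction energy of -38.7 kcal/mol between the separate, relaxed molecules of the two sides, in electronic energy at B3LYP-D3(BJ)/def2-TZVP//B3LYP-D3(BJ)/def2-SVP in the gas phase.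

How far does each single-point barrier stand from the one at the geometry's own level? In electronic energy in the gas phase, the change from B3LYP-D3(BJ)/def2-SVP to B3LYP/6-31G(d)//B3LYP-D3(BJ)/def2-SVP raises the barrier, counted from the separated molecules, by 7.7 kcal/mol. Next in the same order, in electronic energy in the gas phase, the change from B3LYP-D3(BJ)/def2-SVP to B3LYP-D3(BJ)/def2-TZVP//B3LYP-D3(BJ)/def2-SVP raises the barrier, counted from the separated molecules, by 2.7 kcal/mol. Outside that comparison, ωB97M-V/def2-TZVP, which benchmarks usually find more accurate, gives this step a barrier of 13.8 kcal/mol and a reaction energy of -48.0 kcal/mol on the same geometries.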